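`C[C:2](C)=[N+:8]=[N-:4].COC[C:5]#[C:1]C`

Two methyl groups sit on C2, one methyl group sits on C1, and a methoxymethyl group sits on C5, as the reaction is drawn: `C[C:2](C)=[N+:8]=[N-:4].COC[C:5]#[C:1]C>>COC[C:5]1=[C:1](C)[C:2](C)(C)[N:8]=[N:4]1`. C2 is joined to N8, and N8 to the end nitrogen N4, while C1 and C5 share the triple bond. As drawn, from left to right, this step is a 1,3-dipolar cycloaddition of a diazo compound to an alkyne. What has to change? Two bonds form, C2-C1 and N4-C5, and the product is a ring of five atoms.

What would a forecaster say from these structures alone? The forecaster reasoned that the two methyl groups would make C2 a better nucleophilic partner. It judged the alkyne unactivated and expected that to keep the barrier up. The forecaster thought an internal alkyne would be a harder partner than a terminal one. It reasoned that diazo compounds would count among the more reactive dipoles. The forecaster reasoned that two new sigma bonds would place the product below the reactants. It expected the loss of the dipole to temper that gain.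

How high is the climb, and measured how? A barrier means nothing until its terms are fixed. The setting, unless another is named: electronic energy, ωB97M-V/def2-TZVP//B3LYP-D3(BJ)/def2-SVP, the gas phase, with a barrier measured from the separated molecules. The calculation gives a 13.3 kcal/mol barrier in electronic energy above the separated molecules at ωB97M-V/def2-TZVP//B3LYP-D3(BJ)/def2-SVP in the gas phase. The blind forecast of 19.0 kcal/mol for the barrier in electronic energy above the separated molecules at ωB97M-V/def2-TZVP//B3LYP-D3(BJ)/def2-SVP in the gas phase lies 5.7 kcal/mol over the calculated value.

Is that the whole answer? Vibrations come next. At B3LYP-D3(BJ)/def2-SVP in the gas phase, electronic energy with zero-point energy in place of electronic energy raises the barrier, counted from the separated molecules, by 1.1 kcal/mol. With the single points of the main setting, the saddle point carries a 14.4 kcal/mol barrier in electronic energy with zero-point energy above the separated molecules at ωB97M-V/def2-TZVP//B3LYP-D3(BJ)/def2-SVP in the gas phase.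

The enthalpy of activation is the difference in enthalpy between the transition state and the separated molecules at a given temperature. Here the saddle point stands at a 13.7 kcal/mol barrier in enthalpy above the separated molecules at ωB97M-V/def2-TZVP//B3LYP-D3(BJ)/def2-SVP in the gas phase. At B3LYP-D3(BJ)/def2-SVP in the gas phase, enthalpy in place of electronic energy moves the barrier, counted from the separated molecules, by 0.4 kcal/mol: the two values count as about the same.

What does free energy do to the picture? The computed value is a 27.7 kcal/mol barrier in free energy (harmonic, 1 atm) above the separated molecules at ωB97M-V/def2-TZVP//B3LYP-D3(BJ)/def2-SVP in the gas phase. At B3LYP-D3(BJ)/def2-SVP in the gas phase, free energy (harmonic, 1 atm) in place of electronic energy raises the barrier, counted from the separated molecules, by 14.4 kcal/mol.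

Do the low modes matter? Their treatment leads to a 27.8 kcal/mol barrier in free energy (low modes after Grimme, 1 atm) above the separated molecules at ωB97M-V/def2-TZVP//B3LYP-D3(BJ)/def2-SVP in the gas phase. At B3LYP-D3(BJ)/def2-SVP in the gas phase, free energy (low modes after Grimme, 1 atm) in place of electronic energy raises the barrier, counted from the separated molecules, by 14.5 kcal/mol.

And the standard state? The harmonic count then reads as a 25.8 kcal/mol barrier in free energy (harmonic, 1 M) above the separated molecules at ωB97M-V/def2-TZVP//B3LYP-D3(BJ)/def2-SVP in the gas phase. At B3LYP-D3(BJ)/def2-SVP in the gas phase, free energy (harmonic, 1 M) in place of electronic energy raises the barrier, counted from the separated molecules, by 12.5 kcal/mol. The low-mode count arrives at a 25.9 kcal/mol barrier in free energy (low modes after Grimme, 1 M) above the separated molecules at ωB97M-V/def2-TZVP//B3LYP-D3(BJ)/def2-SVP in the gas phase. At B3LYP-D3(BJ)/def2-SVP in the gas phase, free energy (low modes after Grimme, 1 M) in place of electronic energy raises the barrier, counted from the separated molecules, by 12.6 kcal/mol.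

A sceptic still has to ask what the method contributes, so the geometries stay put and the single points change. With the saddle point and the minima on both sides kept as optimised at B3LYP-D3(BJ)/def2-SVP, the barrier in electronic energy above the separated molecules in the gas phase comes to 10.6 kcal/mol at B3LYP-D3(BJ)/def2-SVP, 9.2 kcal/mol at B3LYP-D3(BJ)/6-31G(d), 12.1 kcal/mol at M06-2X/6-31G(d), 15.2 kcal/mol at M06-2X/def2-TZVP and 13.3 kcal/mol at ωB97M-V/def2-TZVP. Each value can then be held against the level of the geometries. Set against B3LYP-D3(BJ)/def2-SVP, B3LYP-D3(BJ)/6-31G(d)//B3LYP-D3(BJ)/def2-SVP lowers the barrier, counted from the separated molecules, by 1.4 kcal/mol; both barriers are in electronic energy in the gas phase. Next, set against B3LYP-D3(BJ)/def2-SVP, M06-2X/6-31G(d)//B3LYP-D3(BJ)/def2-SVP raises the barrier, counted from the separated molecules, by 1.5 kcal/mol; both barriers are in electronic energy in the gas phase. Finally, set against B3LYP-D3(BJ)/def2-SVP, M06-2X/def2-TZVP//B3LYP-D3(BJ)/def2-SVP raises the barrier, counted from the separated molecules, by 4.6 kcal/mol; both barriers are in electronic energy in the gas phase.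

Where does the step lead? The path ends with a reaction energy that comes to -57.0 kcal/mol in electronic energy between the minima at the two ends of the path at ωB97M-V/def2-TZVP//B3LYP-D3(BJ)/def2-SVP in the gas phase. The calculation also has a reaction energy that comes to -52.2 kcal/mol in electronic energy between the minima at the two ends of the path at B3LYP-D3(BJ)/def2-SVP in the gas phase. It closes on a reaction energy that comes to -60.5 kcal/mol in electronic energy between the separate, relaxed molecules of the two sides at ωB97M-V/def2-TZVP//B3LYP-D3(BJ)/def2-SVP in the gas phase. The blind forecast of -41.0 kcal/mol for the reaction energy in electronic energy between the separate, relaxed molecules of the two sides at ωB97M-V/def2-TZVP//B3LYP-D3(BJ)/def2-SVP in the gas phase lies 19.5 kcal/mol over the calculated value.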